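The azide `[N-:9]=[N+:5]=[N:6]c1ccc(C(F)(F)F)cc1` carries its three nitrogens on a benzene ring, with N6 bonded to the ring carbon and a trifluoromethyl group at the opposite ring position. N5 sits in the middle with a formal positive charge, and N9 is the free end with a formal negative charge. The partner `C=CC[CH:7]=[CH2:8]` has two terminal double bonds joined by one methylene group; C8 is a methylene end, and C7 bears that linking methylene group.

Which bonds must change? N6-C8 forms and N9-C7 forms, so the product `C=CC[C@@H:7]1[CH2:8][N:6](c2ccc(C(F)(F)F)cc2)[N:5]=[N:9]1` holds a five-membered ring. C8-C7 drops to a single bond, and so does N5-N6. The second double bond of the hydrocarbon stays as drawn. At the saddle point the reacting atoms form a ring of five atoms.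

How high is the climb, and how does the answer depend on how it is quoted? A convention comes first: barriers are counted from the separated molecules; unless something else is named they are given in electronic energy, in the gas phase, at ωB97M-V/def2-TZVP//B3LYP-D3(BJ)/def2-SVP. Under it the computed saddle point has a barrier of 18.5 kcal/mol in electronic energy above the separated molecules at ωB97M-V/def2-TZVP//B3LYP-D3(BJ)/def2-SVP in the gas phase.

What does the kind of energy do to this value? Zero-point energy is the vibrational energy that a molecule keeps even in its lowest state. With it included, the calculation gives a barrier of 19.7 kcal/mol in electronic energy with zero-point energy above the separated molecules at ωB97M-V/def2-TZVP//B3LYP-D3(BJ)/def2-SVP in the gas phase. The next kind is enthalpy, for which the result is a barrier of 19.1 kcal/mol in enthalpy above the separated molecules at ωB97M-V/def2-TZVP//B3LYP-D3(BJ)/def2-SVP in the gas phase.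

And the free energy? Here the saddle point stands at a barrier of 31.5 kcal/mol in free energy (harmonic, 1 atm) above the separated molecules at ωB97M-V/def2-TZVP//B3LYP-D3(BJ)/def2-SVP in the gas phase. As for the size of this move, going from electronic energy to free energy (harmonic, 1 atm) at B3LYP-D3(BJ)/def2-SVP in the gas phase raises the barrier, counted from the separated molecules, by 13.0 kcal/mol.

What if the low modes are treated differently? That treatment yields a barrier of 32.9 kcal/mol in free energy (low modes after Grimme, 1 atm) above the separated molecules at ωB97M-V/def2-TZVP//B3LYP-D3(BJ)/def2-SVP in the gas phase.

What of the standard state? With harmonic modes the model arrives at a barrier of 29.6 kcal/mol in free energy (harmonic, 1 M) above the separated molecules at ωB97M-V/def2-TZVP//B3LYP-D3(BJ)/def2-SVP in the gas phase. With the other treatment of the low modes it is a barrier of 31.0 kcal/mol in free energy (low modes after Grimme, 1 M) above the separated molecules at ωB97M-V/def2-TZVP//B3LYP-D3(BJ)/def2-SVP in the gas phase.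

What do other levels say on the same geometries? Side by side, on the geometries optimised at B3LYP-D3(BJ)/def2-SVP, the saddle point's and those of the minima on both sides, the barrier in electronic energy above the separated molecules in the gas phase comes to 11.7 kcal/mol at B3LYP-D3(BJ)/def2-SVP, 15.5 kcal/mol at M06-2X/6-31G(d), 11.7 kcal/mol at PBE0-D3(BJ)/def2-SVP, 16.0 kcal/mol at ωB97X-D/def2-SVP and 18.5 kcal/mol at ωB97M-V/def2-TZVP. Against the geometry's own level, going from B3LYP-D3(BJ)/def2-SVP to M06-2X/6-31G(d)//B3LYP-D3(BJ)/def2-SVP, in electronic energy in the gas phase, raises the barrier, counted from the separated molecules, by 3.9 kcal/mol. Likewise, going from B3LYP-D3(BJ)/def2-SVP to PBE0-D3(BJ)/def2-SVP//B3LYP-D3(BJ)/def2-SVP, in electronic energy in the gas phase, moves the barrier, counted from the separated molecules, by 0.0 kcal/mol, which counts as about the same. For the third of them, going from B3LYP-D3(BJ)/def2-SVP to ωB97X-D/def2-SVP//B3LYP-D3(BJ)/def2-SVP, in electronic energy in the gas phase, raises the barrier, counted from the separated molecules, by 4.4 kcal/mol.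

What does a surrounding medium change? For toluene, going from the gas phase to a conductor-like polarizable continuum model of toluene at B3LYP-D3(BJ)/def2-SVP, in electronic energy, moves the barrier, counted from the separated molecules, by 0.7 kcal/mol, which counts as about the same, and going from the gas phase to the SMD (solvation model based on density) continuum model of toluene at B3LYP-D3(BJ)/def2-SVP, in electronic energy, moves the barrier, counted from the separated molecules, by 0.8 kcal/mol, which counts as about the same. For acetonitrile, going from the gas phase to a conductor-like polarizable continuum model of acetonitrile at B3LYP-D3(BJ)/def2-SVP, in electronic energy, raises the barrier, counted from the separated molecules, by 1.2 kcal/mol, and going from the gas phase to the SMD (solvation model based on density) continuum model of acetonitrile at B3LYP-D3(BJ)/def2-SVP, in electronic energy, moves the barrier, counted from the separated molecules, by 0.4 kcal/mol, which counts as about the same.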